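How high is the barrier for this turn? I look at the drawing first.

`c12c([nH]c(c1)-c1n[nH]c(c1)-c1ccccc1)c[c:1](cc2)[C:3]([N:7]([CH3:4])[CH2:6][CH:5](C)C)=[O:2]`

The moving part is C3-N7. What happens here is a rotation about the bond from carbon to nitrogen of a tertiary amide. I read the labels one by one. C3 is the carbonyl carbon, and O2 sits on it. C1 belongs to the benzene half of an indole. That indole carries a pyrazole, and the pyrazole carries a phenyl ring. N7 holds the methyl group C4 and an isobutyl chain, which runs through C6 to the branch point C5. The source of both energies and geometries is a neural network potential, OrbMol v2.

The forecaster took C3-N7 as a bond with partial double-bond character, with the nitrogen lone pair spread into the carbonyl, and held that losing this overlap on turning set the size of the barrier. It judged that the aromatic ring on C3 brought the barrier down against a simple aliphatic amide, competing weakly with nitrogen for the carbonyl. It reasoned that crowding from the nitrogen substituent beside that ring already twisted the ring and destabilised the planar start, and that the saddle relieved part of this. It thought the isobutyl group added a little to the strain on the ring side, though the branch at C5 stood beyond C6 and the chain could turn aside. It took both end states as almost equal in energy, and the indole's pyrrole half and the pyrazole as remote, acting only through mild electron donation into the benzoyl ring. With nothing around the molecule to support the polar planar form, it settled on its figure for the barrier. At the saddle it pictured nitrogen pyramidalising and the axis stretching toward a true single bond to an amine-like nitrogen.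

Now I open the calculation. Numbers mean gas-phase electronic energy, counted from the starting minimum. I find a saddle point 14.2 kcal/mol above the start. The barrier is that of one initial conformer. On the barrier the forecaster named 14.5 kcal/mol, which is 0.3 kcal/mol too high. Only one of the two paths over the top was followed.

Which end lies lower? End minus start is -0.2 kcal/mol, too little to call one the lower. Which group faces the oxygen? At the outset C4 stands on the side of O2, and at the finish C6 does. I follow both torsions next. The torsion O2-C3-N7-C6 is about 155° at the outset, 63° at the top and about 5° at the finish. The torsion angle O2-C3-N7-C4 runs from about -5° through -68° at the top to about -170°. At the top both groups on N7 lean toward O2, one on each face of the carbonyl plane.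

Now I take the bond lengths. C3-N7 is 1.37 Å at the outset, 1.44 Å at the top and 1.36 Å at the finish. The guess for the axis at the transition state, 1.45 Å, was 0.01 Å too long. C3-O2 runs from 1.22 Å through 1.21 Å at the top to 1.22 Å. I look at the shape around the nitrogen. The angle sum at N7 moves from 357° through about 340° at the top to 360°.

What else moves? C6-N7 turns as well on the way. The torsion C5-C6-N7-C4 goes from about 100° at the outset to 54° at the top and to about 100° at the finish. A turn about C3-C1 comes with the motion. C3-C1 goes from 1.50 Å through 1.48 Å at the top to 1.50 Å. I note one last thing about these figures. The potential approximates ωB97M-V in def2-TZVPD.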